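`C[C:8](C)(C1CCCC1)[C:5](=[O:2])[N-:7][Cl:1]`

Study notes, one step, read off the drawing first. C5 is a carbonyl carbon: it carries O2 by a double bond, and its two other neighbours are the nitrogen N7 and the carbon C8. N7 holds the formal negative charge and has a chlorine, Cl1, as its other substituent. C8 bears no hydrogen: besides C5 it carries two methyl groups and a cyclopentyl group. That ring has five carbons.

The step as drawn: `C[C:8](C)(C1CCCC1)[C:5](=[O:2])[N-:7][Cl:1]>>C[C:8](C)(C1CCCC1)[N:7]=[C:5]=[O:2].[Cl-:1]`.

As drawn, from left to right, this step is a Hofmann rearrangement of an N-haloamide anion to an isocyanate and a halide ion.

Reading across the arrow, C8 has left C5 and sits on N7, so C8-N7 forms and C8-C5 breaks. N7-Cl1 breaks as well, and the chlorine stands on the right as a free chloride ion carrying the negative charge. The right side draws C5 with double bonds to both N7 and O2, so C5-N7 rises to a double bond. The two methyl groups and the cyclopentyl group stay on C8 on both sides of the arrow. That makes three bonds to watch, all of them touching N7 or C8, and two things stay open: how they run relative to one another, and where the transition state sits.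

Conventions come next, ahead of any energy. Here the level is B3LYP-D3(BJ)/ma-def2-SVP (with p functions on hydrogen) in a conductor-like polarizable continuum model of water, energies are told in electronic energy and a barrier is measured from the minimum at the reactant end of the path, save where something else is named; the geometries were optimised in that medium too. Bond orders are Wiberg bond orders in the IAO basis.

Look at C8, N7 and Cl1: the point at 24% of the stretch of the path in which the bonds change has an electronic energy at B3LYP-D3(BJ)/ma-def2-SVP (with p functions on hydrogen) in a conductor-like polarizable continuum model of water of 11.1 kcal/mol above the minimum at the reactant end of the path, with 2.29 Å for C8-N7 (bond order 0.13), 1.71 Å for C8-C5 (0.67), 2.29 Å for N7-Cl1 (0.51).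

Where does the transition state lie? At the transition state the three forming and breaking bonds stand, on average, at 40% of their change in bond order; under 40% counts as early and over 60% as late, so it is central; the per cent of the stretch measures something else, the place on the way. The climb to it comes out as a 12.0 kcal/mol barrier in electronic energy above the minimum at the reactant end of the path at B3LYP-D3(BJ)/ma-def2-SVP (with p functions on hydrogen) in a conductor-like polarizable continuum model of water. On the same geometries, a second level gives a 20.3 kcal/mol barrier in electronic energy above the minimum at the reactant end of the path at ωB97M-V/def2-TZVP//B3LYP-D3(BJ)/ma-def2-SVP (with p functions on hydrogen) in a conductor-like polarizable continuum model of water.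

Do the three bonds change together or one after the other? Along the path N7-Cl1 changes before C8-N7, and along the path C8-N7 lags behind C8-C5. Along the path the bonds change in one stage.

Then look at C8-N7 and C8-C5: the point at 99% of the stretch of the path in which the bonds change has an electronic energy at B3LYP-D3(BJ)/ma-def2-SVP (with p functions on hydrogen) in a conductor-like polarizable continuum model of water of 34.2 kcal/mol below the minimum at the reactant end of the path, with 1.54 Å for C8-N7 (bond order 0.83), 2.22 Å for C8-C5 (0.05), 3.17 Å for N7-Cl1 (0.01). The path goes on beyond the point at 99% of that stretch: the energy there is still 16.3 kcal/mol above the minimum at the product end of the path. The calculation gives a reaction energy of -50.5 kcal/mol in electronic energy between the minima at the two ends of the path at B3LYP-D3(BJ)/ma-def2-SVP (with p functions on hydrogen) in a conductor-like polarizable continuum model of water. With the geometries unchanged, a better level, ωB97M-V/def2-TZVP, gives this step a reaction energy of -42.6 kcal/mol.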